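Bonds to track in `CC(C)[C:7]1=[C:6](C)[CH2:3][S@@:4](=O)[O:1][CH2:9]1>>CC(C)[C:7]([C:6](C)=[CH2:3])=[CH2:9].O=[S:4]=[O:1]`: C3-S4 breaks and C9-O1 breaks. The other changes sit on bonds that stay in place: C3-C6 rises to a double bond, C7-C9 rises to a double bond, C6-C7 drops to a single bond, and O1-S4 rises to a double bond. Going around the reactant `C[C:6]1=[C:7](C(C)C)[CH2:9][O:1][S@:4](=O)[CH2:3]1`, the ring has six members: C3, S4, O1, C9, C7, C6. C7 carries the isopropyl group, C6 the methyl group, and S4 a second oxygen outside the ring. S4 leaves with O1 and that other oxygen, while C3, C6, C7 and C9 end up in the diene `C=C(C)C(=C)C(C)C`.

As drawn, from left to right, this step is a retro-hetero-Diels-Alder loss of sulfur dioxide from a sultine to a diene.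

At the transition state the reacting atoms form a ring of six atoms, and its shape is endo. Open questions for later me: how high is the saddle point, and counted from where? What happens to that number on the same structures at other levels of theory? Does a continuum medium move it? Where does the step end up?

Convention from here on: the setting, unless another is named: electronic energy, ωB97M-V/def2-TZVP//B3LYP-D3(BJ)/def2-SVP, the gas phase, with a barrier measured from the reactant at its lowest located minimum. On that count the step has a 22.6 kcal/mol barrier in electronic energy above the reactant at its lowest located minimum at ωB97M-V/def2-TZVP//B3LYP-D3(BJ)/def2-SVP in the gas phase.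

Now the starting point. The reactant is one molecule, and the minimum at the reactant end of the path is a starting point of its own. Counted from it, the step shows a 21.2 kcal/mol barrier in electronic energy above the minimum at the reactant end of the path at ωB97M-V/def2-TZVP//B3LYP-D3(BJ)/def2-SVP in the gas phase.

Next, the level of theory. Keeping the structures of the saddle point and of the minima on both sides as B3LYP-D3(BJ)/def2-SVP gave them, the barrier in electronic energy above the reactant at its lowest located minimum in the gas phase is 17.3 kcal/mol at B3LYP-D3(BJ)/def2-SVP, 18.7 kcal/mol at B3LYP/6-31G(d), 13.7 kcal/mol at B3LYP-D3(BJ)/def2-TZVP, 23.7 kcal/mol at M06-2X/def2-TZVP and 22.6 kcal/mol at ωB97M-V/def2-TZVP. Shift by shift against the geometry's own level, going from B3LYP-D3(BJ)/def2-SVP to B3LYP/6-31G(d)//B3LYP-D3(BJ)/def2-SVP, in electronic energy in the gas phase, raises the barrier, counted from the reactant at its lowest located minimum, by 1.4 kcal/mol. In the same comparison, going from B3LYP-D3(BJ)/def2-SVP to B3LYP-D3(BJ)/def2-TZVP//B3LYP-D3(BJ)/def2-SVP, in electronic energy in the gas phase, lowers the barrier, counted from the reactant at its lowest located minimum, by 3.6 kcal/mol. Then going from B3LYP-D3(BJ)/def2-SVP to M06-2X/def2-TZVP//B3LYP-D3(BJ)/def2-SVP, in electronic energy in the gas phase, raises the barrier, counted from the reactant at its lowest located minimum, by 6.4 kcal/mol.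

Last, the barrier, counted from the reactant at its lowest located minimum, moves by 0.1 kcal/mol on the way from the gas phase into a conductor-like polarizable continuum model of acetonitrile, at B3LYP-D3(BJ)/def2-SVP, in electronic energy: the two values count as about the same. Next, the barrier, counted from the reactant at its lowest located minimum, moves by 0.6 kcal/mol on the way from the gas phase into the SMD (solvation model based on density) continuum model of acetonitrile, at B3LYP-D3(BJ)/def2-SVP, in electronic energy: the two values count as about the same. Then the barrier, counted from the reactant at its lowest located minimum, moves by 0.1 kcal/mol on the way from the gas phase into a conductor-like polarizable continuum model of toluene, at B3LYP-D3(BJ)/def2-SVP, in electronic energy: the two values count as about the same. And the barrier, counted from the reactant at its lowest located minimum, moves by 0.8 kcal/mol on the way from the gas phase into the SMD (solvation model based on density) continuum model of toluene, at B3LYP-D3(BJ)/def2-SVP, in electronic energy: the two values count as about the same.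

Now the end of the path. The step has a reaction energy that comes to 6.9 kcal/mol in electronic energy between the minima at the two ends of the path at B3LYP-D3(BJ)/def2-SVP in the gas phase. It shows a reaction energy that comes to 4.5 kcal/mol in electronic energy between the minima at the two ends of the path at ωB97M-V/def2-TZVP//B3LYP-D3(BJ)/def2-SVP in the gas phase.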